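What sits on the reacting atoms? The step as drawn is `CC(C)/[CH:2]=[S+:4]/[O-:8].CC(=O)[C:3](C)=[CH2:7]>>CC(=O)[C@:3]1(C)[C@@H:2](C(C)C)[S:4][O:8][CH2:7]1`. C2 carries an isopropyl group and one hydrogen, and it is doubly bonded to S4, which bears the formal positive charge and is joined to O8, which bears the formal negative charge. In the other molecule, C3 carries a methyl group and an acetyl group, and C7 is a bare methylene end. As drawn, from left to right, this step is a 1,3-dipolar cycloaddition of a sulfine (a thiocarbonyl oxide) to an alkene.

C2-C3 and O8-C7 form as new bonds. C2-S4 drops to a single bond, and C3-C7 drops to a single bond. A ring of five atoms closes in `CC(=O)[C@@]1(C)COS[C@@H]1C(C)C`.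

How high is the saddle point on the way there? Which kind of energy does that number use, and from where is it counted? A sceptic wants the terms settled before any value: unless something else is named, an energy here is an electronic energy at ωB97M-V/def2-TZVP on geometries from B3LYP-D3(BJ)/def2-SVP in the gas phase, and a barrier is counted from the separated molecules. On those terms the saddle point carries a barrier in electronic energy above the separated molecules at ωB97M-V/def2-TZVP//B3LYP-D3(BJ)/def2-SVP in the gas phase that comes to 17.3 kcal/mol.

Does the motion of the nuclei change that number? The calculation brings a barrier in electronic energy with zero-point energy above the separated molecules at ωB97M-V/def2-TZVP//B3LYP-D3(BJ)/def2-SVP in the gas phase that comes to 18.9 kcal/mol.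

The enthalpy of activation is the heat taken up at constant pressure in going from the starting molecules to the transition state. For this step the value is a barrier in enthalpy above the separated molecules at ωB97M-V/def2-TZVP//B3LYP-D3(BJ)/def2-SVP in the gas phase that comes to 18.2 kcal/mol.

What does free energy say of the same saddle point? The harmonic treatment brings a barrier in free energy (harmonic, 1 atm) above the separated molecules at ωB97M-V/def2-TZVP//B3LYP-D3(BJ)/def2-SVP in the gas phase that comes to 32.6 kcal/mol. And the low modes? Treated after Grimme, they bring a barrier in free energy (low modes after Grimme, 1 atm) above the separated molecules at ωB97M-V/def2-TZVP//B3LYP-D3(BJ)/def2-SVP in the gas phase that comes to 33.0 kcal/mol. The standard state is still open, and changing it brings a barrier in free energy (low modes after Grimme, 1 M) above the separated molecules at ωB97M-V/def2-TZVP//B3LYP-D3(BJ)/def2-SVP in the gas phase that comes to 31.1 kcal/mol.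

Is the separated pair the right starting point, though? The saddle point also carries a barrier in electronic energy above the complex of the two partners at ωB97M-V/def2-TZVP//B3LYP-D3(BJ)/def2-SVP in the gas phase that comes to 24.3 kcal/mol. How far apart do the two zeros lie? Counted from the complex of the two partners the barrier in electronic energy at B3LYP-D3(BJ)/def2-SVP in the gas phase is 11.2 kcal/mol higher than counted from the separated molecules. Keep basis-set superposition in mind: with a double-zeta basis, partners that sit close use each other's basis functions, so the complex and the saddle point both come out a few kcal/mol too low relative to the separated molecules.

One question remains: where does the step lead?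

The step has a -20.8 kcal/mol reaction energy in electronic energy between the minima at the two ends of the path at ωB97M-V/def2-TZVP//B3LYP-D3(BJ)/def2-SVP in the gas phase.

It also shows a -24.5 kcal/mol reaction energy in electronic energy between the minima at the two ends of the path at B3LYP-D3(BJ)/def2-SVP in the gas phase.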